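Exam question: follow the step below from the reactant end of its path to the product end, naming the bonds that change, the place of the transition state and the height of the barrier.

At the reactant end stands `F[C@@H:6]([CH:7]=[CH2:8])[CH2:5][C:1](c1ccccc1)=[CH2:9]`, and the product end holds `F/[CH:6]=[CH:7]/[CH2:8][CH2:9][C:1](c1ccccc1)=[CH2:5]`. In the reactant, C6 carries the fluorine and one hydrogen, and it is a stereocentre. C6 is bonded to C7, and C7 is joined by a double bond to the terminal carbon C8. The other neighbour of C6 is the methylene carbon C5. C5 is bonded to C1, which carries the phenyl ring and is joined by a double bond to the terminal methylene carbon C9. Read along the chain, the atoms run C8, C7, C6, C5, C1, C9: six carbons, with a double bond at each end and the single bond C6-C5 at the centre.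

Comparing the two labelled structures gives the changes. C8-C9 forms and joins the two ends of the chain. C6-C5 breaks. C7-C6 rises to a double bond, and C5-C1 rises to a double bond too. C8-C7 drops to a single bond, and C1-C9 drops to a single bond too. In the product, C6 still carries the fluorine and one hydrogen, but the stereocentre is gone. C5 is a methylene end on C1, and C1 keeps the phenyl ring.

As drawn, from left to right, this step is a Cope rearrangement.

From here on, energies are given in electronic energy at B3LYP-D3(BJ)/def2-SVP in the gas phase and a barrier is counted from the minimum at the reactant end of the path, unless something else is named. Throughout, by bond order is meant the Wiberg bond order in the IAO basis, by charge the IAO charge. The path runs in one stage.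

Where on the path does the transition state lie? The transition state is reached at 51% of the stretch of the path in which the bonds change. C8-C9 and C6-C5 are the bonds to look at there. Once 51% of the stretch of the path in which the bonds change lies behind, the electronic energy at B3LYP-D3(BJ)/def2-SVP in the gas phase has come to 37.9 kcal/mol above the minimum at the reactant end of the path; C8-C9 measures 2.17 Å (bond order 0.43), C6-C5 measures 2.14 Å (0.43).

How far have the forming and breaking bonds changed at this saddle point? At the transition state the two forming and breaking bonds stand, on average, at 50% of their change in bond order; under 40% counts as early and over 60% as late, so it is central; the per cent of the stretch measures something else, the place on the way. The reacting atoms form a ring of six atoms there, and its shape is a boat.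

How high is the barrier? The calculation finds a barrier that comes to 37.9 kcal/mol above the minimum at the reactant end of the path, in electronic energy at B3LYP-D3(BJ)/def2-SVP in the gas phase. Beside it stands a barrier that comes to 44.6 kcal/mol above the minimum at the reactant end of the path, in electronic energy at ωB97M-V/def2-TZVP//B3LYP-D3(BJ)/def2-SVP in the gas phase.

The bonds to look at next are again C8-C9 and C6-C5. Once 97% of the stretch of the path in which the bonds change lies behind, the electronic energy at B3LYP-D3(BJ)/def2-SVP in the gas phase has come to 17.4 kcal/mol above the minimum at the reactant end of the path; C8-C9 measures 1.65 Å (bond order 0.92), C6-C5 measures 2.55 Å (0.05). The point at 97% of that stretch is not the path's end: its energy stands 16.2 kcal/mol above the minimum at the product end of the path. Last comes a reaction energy of 1.2 kcal/mol between the minima at the two ends of the path, in electronic energy at B3LYP-D3(BJ)/def2-SVP in the gas phase.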